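`Fc1ccc([C:2]#[N+:8][O-:7])cc1.C/[CH:9]=[CH:3]/C`

In both members the nitrile oxide `[O-:7][N+:8]#[C:2]c1ccc(F)cc1` carries a para-fluorophenyl group on C2, and C2 is linked through N8 to the terminal oxygen O7. The alkene partner has C9 and C3 joined by a double bond. C9 bears a methyl group in both members. The group on C3 is what varies: a methyl group in `C/[CH:9]=[CH:3]/C` and a bromine atom in `C/[CH:9]=[CH:3]/Br`. Two bonds form, C2-C9 and O7-C3, while C9-C3 drops to a single bond and C2-N8 drops to a double bond, so a ring of five atoms closes. The varied group therefore stands directly on an atom that gains a bond, the carbon that receives O7.

The forecaster reasoned that bromine would withdraw density by induction. It reasoned that C3 would then carry a partial positive character suited to attack by the oxygen terminus. The forecaster thought that a methyl group on C3 would leave C3 and C9 nearly alike electronically, and that the methyl member would gain no such matching. The forecaster concluded that the bromo member would have the lower barrier, and it guessed a definite size for the gap.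

What follows is electronic energy at ωB97M-V/def2-TZVP on geometries from B3LYP-D3(BJ)/def2-SVP in the gas phase wherever nothing else is named, with each barrier counted from the separated molecules. The blind forecast that the bromo member would have the lower barrier does not hold: the barrier in electronic energy above the separated molecules at ωB97M-V/def2-TZVP//B3LYP-D3(BJ)/def2-SVP in the gas phase for the bromo member, 15.8 kcal/mol, is higher than that for the methyl member, 14.7 kcal/mol. As to the size of the gap, the blind forecast of 2.5 kcal/mol for the gap by which the bromo member would lie below the other, both barriers taken in electronic energy above the separated molecules at ωB97M-V/def2-TZVP//B3LYP-D3(BJ)/def2-SVP in the gas phase, came out 3.6 kcal/mol too large. In the calculation, the barrier in electronic energy above the separated molecules at ωB97M-V/def2-TZVP//B3LYP-D3(BJ)/def2-SVP in the gas phase of the bromo member lies 1.1 kcal/mol above that of the methyl member.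

The transition states come next. By bond order is meant the Wiberg bond order in the IAO basis, at B3LYP-D3(BJ)/def2-SVP. The inquiry starts at O7-C3, the new bond at the carbon that carries the varied group. The methyl member shows 2.23 Å for C2-C9 and 2.36 Å for O7-C3 at the transition state of the methyl member, and the bromo member shows 2.17 Å for C2-C9 and 2.35 Å for O7-C3 at the transition state of the bromo member. The two members are about the same in the O7-C3 distance, the share of its change in bond order that C2-C9 has made and the share of its change in bond order that O7-C3 has made, all at the transition state. The other new bond, C2-C9, closes at the carbon next to the varied group. C2-C9 at the transition state of the methyl member, 2.23 Å, is longer than that bond at the transition state of the bromo member, 2.17 Å. As for the position along the path, the transition state is early in both members.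

For the products `C[C@@H]1ON=C(c2ccc(F)cc2)[C@H]1C` and `C[C@@H]1C(c2ccc(F)cc2)=NO[C@H]1Br`, the reaction energy in electronic energy between the separate, relaxed molecules of the two sides at ωB97M-V/def2-TZVP//B3LYP-D3(BJ)/def2-SVP in the gas phase for the methyl member, -51.1 kcal/mol, is higher than that for the bromo member, -52.4 kcal/mol. Finally, the barrier in electronic energy above the separated molecules at B3LYP-D3(BJ)/def2-SVP in the gas phase for the methyl member, 9.9 kcal/mol, is lower than that for the bromo member, 11.0 kcal/mol.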